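The structures in `C1COC([C:7]#[N+:8][S-:2])O1.Fc1cccc([CH:3]=[O:5])c1>>Fc1cccc([C@H:3]2[C:7](C3OCCO3)=[N:8][S:2][O:5]2)c1` already show which groups sit next to the reacting atoms. One molecule holds a five-membered ring with two oxygen atoms. The ring carbon between those oxygens is bonded to C7, C7 is triple-bonded to N8, and N8, with a formal positive charge, bears S2, with a formal negative charge. In the other molecule C3 is an aldehyde carbon: it is double-bonded to O5 and carries a hydrogen and a benzene ring, with fluorine meta to C3. Partner A is `[S-:2][N+:8]#[C:7]C1OCCO1`, which bears S2, C7 and N8, and partner B is `[O:5]=[CH:3]c1cccc(F)c1`, which bears C3 and O5.

As drawn, from left to right, this step is a 1,3-dipolar cycloaddition of a nitrile sulfide to a carbonyl group. This way round is one of two ways in which these two partners could add; calculation alone does not settle which way such partners take in an experiment.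

In the drawn product C7-C3 and S2-O5 are new bonds, and the ring they close contains C3, C7, N8, S2 and O5. C3-O5 drops to a single bond, and C7-N8, triple on the left, is drawn double on the right. What lengths do the two forming bonds have at the saddle point, and where between the ends of the path does that point lie?

The optimised saddle point, with a single imaginary frequency of 421i cm-1, has C7-C3 at 1.93 Å and S2-O5 at 2.42 Å at the transition state. The path ends with C7-C3 measuring 1.54 Å at the product end of the path and S2-O5 measuring 1.72 Å. For what comes next, by bond order is meant the Wiberg bond order in the IAO basis, by charge the IAO charge, at B3LYP-D3(BJ)/def2-SVP. How far has each forming bond come? C7-C3 has covered 49% of the way to its product bond order at the transition state, and S2-O5 has covered 35% of the way to its product bond order. The two forming bonds have made 42% of their change in bond order on average, and the calculation assigns a synchronicity of 0.84 at the transition state. The two bonds already present in the partners stand at C7-N8 with a bond order of 2.02 at the transition state and C3-O5 with a bond order of 1.48. The saddle point is central, and the path has a single stage.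

What of the motion across the saddle point? C7-C3 makes up 81% of the stretching of the two forming bonds in the imaginary mode, and S2-O5 makes up 19% of the stretching of the two forming bonds in the imaginary mode.

Which partner gives electrons to the other as the two approach? Partner A has given up 0.22 e of charge at the transition state, and partner B has taken up 0.22 e of charge at the transition state. At the sulfur terminus, the computed structures place S2 with a charge of -0.11 e at the reactant end of the path beside S2 with a charge of 0.25 e at the transition state.

The remaining questions concern energy. The setting, unless another is named: electronic energy, ωB97X-D/def2-TZVP//B3LYP-D3(BJ)/def2-SVP, the gas phase, with a barrier measured from the separated molecules. What does it cost to bend each partner into its shape at the saddle point? The electronic distortion energy of partner A at B3LYP-D3(BJ)/def2-SVP in the gas phase, 22.0 kcal/mol, is larger than that of partner B, 11.3 kcal/mol. Set against this cost is an electronic interaction energy of -21.9 kcal/mol between the two distorted partners at the transition state at B3LYP-D3(BJ)/def2-SVP in the gas phase.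

How high is the barrier? Level after level on the same structures (the saddle point and the minima on both sides, from B3LYP-D3(BJ)/def2-SVP), the barrier in electronic energy above the separated molecules in the gas phase reads 11.3 kcal/mol at B3LYP-D3(BJ)/def2-SVP, 22.2 kcal/mol at B3LYP/6-31G(d), 18.2 kcal/mol at M06-2X/def2-TZVP, 12.1 kcal/mol at PBE0-D3(BJ)/def2-TZVP and 17.8 kcal/mol at ωB97X-D/def2-TZVP.

Where does the step end? The closed ring lies at a -24.3 kcal/mol reaction energy at ωB97X-D/def2-TZVP//B3LYP-D3(BJ)/def2-SVP in the gas phase, in electronic energy, between the separate, relaxed molecules of the two sides.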